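In `C[C:8](O)([OH:2])[CH:5]=[CH2:6]>>C/[C:8](O)=[CH:5]\[CH2:6][OH:2]`, C6-O2 forms and C8-O2 breaks.

Sorted by what happens to the bonds, this step stands with steps that start from one molecule, from two public data sets, recomputed at one level, in which likewise a carbon-oxygen bond forms, a carbon-oxygen bond breaks, a carbon-carbon single bond becomes a double bond and a carbon-carbon double bond becomes a single bond. The sorting looks at the changing bonds and at which of them share an atom, at nothing beyond in the molecule; the members hold up to 10 non-hydrogen atoms.

What is the starting molecule? It is an open chain of four carbons. C8 is a saturated carbon bearing a methyl group and two hydroxyl groups, one of them with the oxygen O2, and it is joined to C5. C5 carries one hydrogen and a double bond to C6, a terminal methylene carbon.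

Which other bonds change? C5-C6 drops to a single bond and C8-C5 rises to a double bond, in the same step as the exchange of O2 between C8 and C6.

What shape do the reacting atoms take at the saddle point? They form a ring of four atoms: O2, C8, C5 and C6.

What is new in the product? It is an enol: C8 bears the methyl group and one hydroxyl group on the new double bond, and C6 bears a hydroxyl group, the one with O2. As drawn, the methyl group and C6 stand on the same side of that double bond.

In this class one molecule passes through the saddle point; its barriers here are measured from the minimum at the reactant end of the path, at B3LYP-D3(BJ)/def2-SVP, gas phase, on that level's own geometries and harmonic frequencies. The zero-point energy is the vibrational energy left at absolute zero; the saddle point's share less the starting point's is added to the electronic barrier. The electronic barrier of this step, 64.9 kcal/mol, becomes 63.1 kcal/mol with zero-point energy: the correction amounts to -1.8 kcal/mol. Counted over 284 of the class's steps, the correction has a median of -2.5 kcal/mol; the middle four fifths reach from -3.2 kcal/mol to -1.6 kcal/mol; the step told here lies inside that range. A margin of 0.9 kcal/mol around the electronic barrier less 2.5 kcal/mol took in at least four in five of these steps: keep it for a further step. Here: 62.4 kcal/mol with the median correction, 63.1 kcal/mol by the calculation: 0.7 kcal/mol apart, inside the margin.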